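Student: when ethanol hands two hydrogens to an enol, what happens along the path, and how high is the climb?

Start with what the drawings show. The enol is `C/[CH:8]=[CH:3]\O`. Its double bond joins C8, which bears a methyl group, and C3, which bears the hydroxyl group. The ethanol is `C[CH2:2][OH:9]`. Here C2 carries a methyl group, the hydrogen H2 and the oxygen O9, and O9 carries H9. The products are `C[CH:2]=[O:9]` and `C[CH2:8][CH2:3]O`. Four bonds to hydrogen are involved: C2-H2 breaks, O9-H9 breaks, H2-C3 forms and H9-C8 forms. In the drawings C2-O9 rises to a double bond and C3-C8 drops to a single bond. The reacting atoms O9, H9, C8, C3, H2 and C2 make up a ring of six atoms at the transition state.

What would one expect from these structures alone? A forecaster who saw no numbers reasoned that the hydroxyl group on C3 pushes electron density onto C8, so that C8 would be the carbon that wants a proton. It reasoned that H9 should therefore leave O9 as the opening motion, with O9-H9 changing before H9-C8. The forecaster thought that C3 would become a good acceptor for H2 only once the proton had largely moved. The path was thus expected to run in two stages through one transition state. The forecaster argued that breaking a carbon-hydrogen bond with no catalyst should be costly, and it reasoned that the enol hydroxyl would ease the cost somewhat. The forecaster judged that one transfer would be essentially done and the other only part way at the top, so the transition state should be central.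

Now walk the path. Two conventions are needed: what follows is electronic energy at B3LYP-D3(BJ)/def2-SVP in the gas phase wherever nothing else is named, with each barrier counted from the complex of the two partners, and the bond orders are of Wiberg's kind, in the IAO basis and the charges are IAO charges.

Look at the reactant end, at where the two hydrogens stand between their old and new partners: 3% into the stretch of the path in which the bonds change, the electronic energy at B3LYP-D3(BJ)/def2-SVP in the gas phase stands at 14.3 kcal/mol above the complex of the two partners; H2-C3 is 1.89 Å long (bond order 0.05), H9-C8 is 1.76 Å long (0.09), C2-H2 is 1.10 Å long (0.90), O9-H9 is 0.98 Å long (0.78).

Where is the top? The calculation finds that the transition state comes at 44% of the stretch of the path in which the bonds change. On its position: the blind forecast that the transition state would be central holds: judged by how far the bond changes have come, the transition state is central. Among the four bonds there, at the transition state, O9-H9 and H9-C8 are about equally far along, and at the transition state, C2-H2 is less advanced than O9-H9.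

How high is that top? The calculation gives a barrier of 38.4 kcal/mol in electronic energy above the complex of the two partners at B3LYP-D3(BJ)/def2-SVP in the gas phase. On the same geometries a second treatment gives a barrier of 45.5 kcal/mol in electronic energy above the complex of the two partners at ωB97M-V/def2-TZVP//B3LYP-D3(BJ)/def2-SVP in the gas phase. On the height: the blind forecast of 44.0 kcal/mol for the barrier in electronic energy above the complex of the two partners at B3LYP-D3(BJ)/def2-SVP in the gas phase came out 5.6 kcal/mol too high.

Beyond the top, look again at the same four distances and ask which atoms H9 and H2 now belong to: 73% into the stretch of the path in which the bonds change, the electronic energy at B3LYP-D3(BJ)/def2-SVP in the gas phase stands at 19.4 kcal/mol above the complex of the two partners; H2-C3 is 1.12 Å long (bond order 0.82), H9-C8 is 1.10 Å long (0.84), C2-H2 is 1.66 Å long (0.12), O9-H9 is 1.61 Å long (0.09).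

Do the bonds change in turn? For the proton side, O9-H9 is half changed at 42% of the stretch of the path in which the bonds change, and H9-C8 is half changed at 42% of that stretch. For the other hydrogen, C2-H2 is half changed at 50% of that stretch, and H2-C3 is half changed at 50% of that stretch. On the sequence: the blind forecast that O9-H9 would change before H9-C8 along the path stays open: the calculation does not settle it. On the shape of the path: the forecast that the path would run in two stages does not hold: the path runs in one stage.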